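`Fc1cc(F)cc([C:1]2=[CH:2][C@@H:3]3O[C@H:8]2[CH:4]=[CH:9]3)c1>>Fc1cc(F)cc(-[c:1]2[cH:2][cH:3]o[cH:8]2)c1.[CH:9]#[CH:4]`

`CC(=O)N(C)[C:1]1=[CH:2][C@H:3]2O[C@@H:8]1[CH:4]=[CH:9]2>>CC(=O)N(C)[c:1]1[cH:2][cH:3]o[cH:8]1.[CH:9]#[CH:4]`

Each of the two reactions drawn here, read from left to right, is a retro-Diels-Alder loss of an alkyne from a 7-oxanorbornadiene to a furan.

The single change between the two structures is the group on C1. The 3,5-difluorophenyl member carries a phenyl ring there, attached through one ring carbon, with a fluorine atom on each of the two meta positions. The acetyl(methyl)amino member carries a nitrogen atom there, and that nitrogen also bears one acetyl group and one methyl group. The rest of the skeleton is common to both molecules. Bridgehead atoms C3 and C8 are linked by three bridges: a single oxygen atom, the double bond C1-C2, and the double bond C4-C9. C1 is bonded directly to C8.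

In both reactions, two bonds break: C3-C9 and C8-C4. These cut the C4-C9 bridge out of the bicycle, and no bond forms between atoms that were unbonded. Within the remaining ring, C2-C1 drops to a single bond, while C3-C2 and C1-C8 each rise to a double bond. C4-C9 rises to a triple bond. The group therefore stands on an atom outside the two breaking bonds, next to C8, which is one end of C8-C4. The products of each reaction are ethyne, from C4 and C9, and a furan made up of C1, C2, C3, C8 and the oxygen atom, with the group still on C1.

Either member's barrier starts from the reactant at its lowest located minimum; a gap is called only where it is larger than 1.0 kcal/mol; electronic energy and the gas phase apply to every barrier here; the geometries come from B3LYP-D3(BJ)/def2-SVP for both levels.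

The 3,5-difluorophenyl member comes to a barrier of 38.0 kcal/mol at M06-2X/def2-TZVP, the acetyl(methyl)amino member to one of 40.3 kcal/mol; the gap is 2.3 kcal/mol, and the lower barrier is the 3,5-difluorophenyl member's.

At ωB97M-V/def2-TZVP the calculation gives 41.6 kcal/mol for the 3,5-difluorophenyl member and 43.4 kcal/mol for the acetyl(methyl)amino member: the 3,5-difluorophenyl member has the lower barrier, by 1.8 kcal/mol.

The 3,5-difluorophenyl member's barrier moves by +3.6 kcal/mol from M06-2X/def2-TZVP to ωB97M-V/def2-TZVP, the acetyl(methyl)amino member's by +3.1 kcal/mol; taken as the acetyl(methyl)amino member's barrier less the 3,5-difluorophenyl member's, the gap is +2.3 kcal/mol at M06-2X/def2-TZVP and +1.8 kcal/mol at ωB97M-V/def2-TZVP, a move of 0.5 kcal/mol.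

Taking the counted pairs of the class together, 202 pairs of 157 reactions, by size, the median move is 3.9 kcal/mol for a barrier and 0.2 kcal/mol for a gap, and eight gaps of ten move by 0.4 kcal/mol or less; among the 83 pairs with a called gap at M06-2X/def2-TZVP the order is the same at ωB97M-V/def2-TZVP for 77, the other way round for none and too close to call for 6; this pair is one of those counted.

When a further pair of the class is taken up, take the gap at M06-2X/def2-TZVP as the estimate of the gap at ωB97M-V/def2-TZVP, usually to within 0.4 kcal/mol; the barriers themselves move at least twice as far: 3.9 kcal/mol in the median against 0.2 kcal/mol; these numbers leave aside how near either level comes to the truth.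

Here the gap moves by 0.5 kcal/mol, which is beyond the allowance of 0.4 kcal/mol; the pair's order holds: the 3,5-difluorophenyl member has the lower barrier at M06-2X/def2-TZVP and at ωB97M-V/def2-TZVP.

How often such an estimate holds was counted on some computed cases of the class; for further cases it may hold less often.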